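`C[c:5]1[n:7][cH:3][cH:10][n:6][n:1]1.C[C:11](C1CC1)=[CH2:4]`

Notes to self on this step. C5 of the ring carries the methyl group and stands between N1 and N7, whereas C10 carries a hydrogen and stands between N6 and C3. On the alkene, C11 carries a methyl group and a cyclopropyl group, and C4 is a plain methylene end. The reaction as drawn, with labels: `C[c:5]1[n:7][cH:3][cH:10][n:6][n:1]1.C[C:11](C1CC1)=[CH2:4]>>C[C@:5]12[N:7]=[CH:3][C@H:10]([N:6]=[N:1]1)[CH2:4][C@@:11]2(C)C1CC1`.

The heterocycle is a six-membered ring with three nitrogens and three carbons. C5 and C10 are opposite corners of that ring, with N1 and N6 along one side and N7 and C3 along the other. The two ends of the alkene go to those two corners: C11 bonds to C5 and C4 bonds to C10. So the alkene carbon with the two groups meets the ring carbon with the methyl group, and the methylene end meets the ring carbon with the hydrogen.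

Now read the product, `C[C@@:5]12[N:7]=[CH:3][C@@H:10]([CH2:4][C@@:11]1(C)C1CC1)[N:6]=[N:1]2`. C5 and C11 end up as neighbouring carbons with no hydrogen on either: C5 has its methyl group, N1, N7 and C11, and C11 has its methyl group, the cyclopropyl group, C4 and C5. C10 is bonded to its hydrogen, N6, C3 and C4. C4 is now a methylene link between C10 and C11. Both N1 and N6 stay in the product, which is a bridged bicycle with C5 and C10 as bridgeheads. Three bridges of two atoms each join them: N1 and N6, N7 and C3, C11 and C4. The cyclopropyl group comes through as drawn, with its three-membered ring intact.

How high is the saddle point on the way to that cage?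

Energies are electronic, at B3LYP-D3(BJ)/def2-SVP; the barrier is counted from the complex of the two partners; each number in a solvent rests on single points at the gas-phase geometries and is set against the gas phase; 0.5 kcal/mol or less counts as about the same. The calculation gives this step a barrier of 26.2 kcal/mol in the gas phase. For acetonitrile, the conductor-like model lowers the barrier by 1.5 kcal/mol; SMD lowers it by 0.8 kcal/mol. For toluene, the conductor-like model lowers the barrier by 0.8 kcal/mol; SMD raises it by 0.3 kcal/mol: the second counts as about the same as in the gas phase. In the conductor-like model the barrier comes out 0.7 kcal/mol lower in acetonitrile than in toluene. Charges are IAO charges. The labelled atoms are C5, N7, C3, C10, N6 and N1 of the ring plus C11 and C4 of the alkene: at them C5-C11 and C10-C4 form, C11-C4, C5-N1, C5-N7, N6-C10 and C3-C10 drop to single bonds, and N1-N6 and N7-C3 rise to double bonds. Signs aside, the labelled atoms bear 0.11 e less charge at the transition state than at the reactant end of the path. In every 100 steps computed alike whose labelled atoms bear over 0.10 e less charge, signs aside, at the transition state, acetonitrile in the conductor-like model lowers the barrier in 31, raises it in 32 and leaves it about the same in 37: this step belongs to the 31 with the lower barrier; in SMD acetonitrile lowers this step's barrier.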